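The path starts at its reactant end, before any bond has started to change, with one neutral molecule: the adduct of butanal and borane, its two parts joined by a bond from boron to the carbonyl oxygen. The step as drawn is `CCC[CH:8]=[O+:9][BH3-:5]>>CCC[CH2:8][O:9][BH2:5]`. The step drawn here, read from left to right, is a hydride shift from boron to carbon in the Lewis adduct of a borane and a carbonyl compound.

The reactant, `CCC[CH:8]=[O+:9][BH3-:5]`, has four reacting atoms, linked in one chain of bonds: H5 on B5, B5 on O9, O9 on C8. Boron B5 carries three hydrogens, H5 among them, and with O9 has four neighbours; it bears the formal negative charge. Oxygen O9 has two neighbours, B5 and C8, and bears the formal positive charge. Carbon C8 is double-bonded to O9 as drawn, and it also carries one hydrogen of its own and an unbranched propyl chain. The molecule holds no ring and no other multiple bond.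

H5 starts on B5 and ends on C8. These two atoms are not bonded to each other; they are linked through O9 alone. H5-C8 forms and B5-H5 breaks, one bond of each kind. C8-O9 drops to a single bond. B5-O9 is drawn as a single bond on both sides of the arrow. The two other hydrogens stay bonded to B5, and the hydrogen on C8 and the propyl chain stay bonded to C8.

The product, `CCC[CH2:8][O:9][BH2:5]`, is butoxyborane. Here C8 carries two hydrogens, the former H5 and the one it held from the start, and is a methylene group between O9 and the propyl chain. The four carbons form an unbranched chain ending at O9. Oxygen O9 stands between C8 and B5, with a single bond drawn to each. Boron B5 carries two hydrogens and O9, three neighbours in all. The drawn product bears no formal charges.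

A bond's progress is the share made of its change in Wiberg bond order from end to end of the path; the energies, electronic, in the gas phase, at B3LYP-D3(BJ)/def2-SVP, count from the minimum at the reactant end of the path. This step's barrier is 15.6 kcal/mol and its reaction energy -35.2 kcal/mol. The saddle point has H5-C8 at 2.04 Å (bond order 0.07) and B5-H5 at 1.25 Å (bond order 0.86). At the saddle point the two forming and breaking bonds have come 8% of their way on the mean; its class, 180 steps computed alike, has a median of 11%, with eight of ten from 4% to 14%: this step lies inside that span. Up to a reaction energy of -37.6 kcal/mol, their median, these steps make up the more downhill half, with saddle points at a median of 12%; the other half at 9%: 3 points apart, the more downhill half the further along, but step by step the tie is weak (a correlation of -0.23 between reaction energy and progress; short of -0.50): in this class the two halves do not part clearly; this step is of the less downhill half. Beside two other classes computed alike, from the most downhill on, each with its median reaction energy and the median of how far the bonds have come at its saddle points: this step's own class, 180 steps: -37.6 kcal/mol, 11%; 126 steps of the kind a Chapman rearrangement: -18.7 kcal/mol, 46%; 65 steps of the kind a sulfoxide syn elimination: +1.2 kcal/mol, 50%. In this step's class the bonds have come within 7 points of the class's median in eight of ten or more of the steps: so much to allow for on a next step of the class. At the more reliable ωB97M-V/def2-TZVP the median reaction energy for the sulfoxide syn elimination would be about +10 kcal/mol in place of +1.2 kcal/mol.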